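Bonds to make and break, by label, in this step: `C[N+:4]([C-:3](c1ccccc1Cl)[CH:9]=[CH2:1])=[CH2:5]>>C[N:4]1[C:3](c2ccccc2Cl)=[CH:9][CH2:1][CH2:5]1`. The step drawn here, read from left to right, is a 1,5-electrocyclisation of a C-vinyl azomethine ylide.

C5-C1 is the one new bond, and no atom pair loses its bond outright. N4-C5 drops to a single bond, C9-C1 drops to a single bond, and C3-C9 rises to a double bond. On the left stands an open-chain ylide with a formal positive charge on N4 and a formal negative charge on C3. N4 carries a methyl group, is double-bonded to C5, a methylene end, and is singly bonded to C3. C3 carries the aryl group, a phenyl ring with chlorine on the ring carbon next to the point of attachment. C3 also carries C9, which has one hydrogen and a double bond to C1, the second methylene end. On the right stands a neutral molecule with both formal charges gone: a five-membered ring made of one nitrogen and four carbons. N4 is there bonded to three carbons: the methyl carbon, C3 and C5. C3 and C9 share the ring's one double bond, with the aryl group on C3 and one hydrogen on C9. C5 and C1 are adjacent methylene groups of the ring, each with two hydrogens.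

The energies are electronic, in the gas phase; both levels are run on one set of geometries, from B3LYP-D3(BJ)/def2-SVP; reaction energies are differences between the reactant and the product, each at its lowest located minimum. From B3LYP-D3(BJ)/def2-SVP to ωB97M-V/def2-TZVP this step's reaction energy goes from -36.6 kcal/mol to -44.6 kcal/mol; the shift is -8.0 kcal/mol. For this class (124 counted steps), the shift has its median at -6.4 kcal/mol; -8.1 kcal/mol to -3.9 kcal/mol holds eight of ten; this step, one of those counted, lies inside that span. With a further step of this class in hand, the estimate of the reaction energy at ωB97M-V/def2-TZVP is the value at B3LYP-D3(BJ)/def2-SVP less 6.4 kcal/mol, with a margin of 2.5 kcal/mol (how far the span above reaches from its median); the margin tells how well the one level can stand in for the other in this class, not how accurate either is. Applied to this step, the rule turns -36.6 kcal/mol into -43.0 kcal/mol (less 6.4 kcal/mol); the calculation at ωB97M-V/def2-TZVP has -44.6 kcal/mol; 1.6 kcal/mol apart, inside the margin.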